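`C[CH:4]=[C:5]=O.CC(C)[CH:1]=[O:2]>>CC(C)[C@H:1]1[C@H:4](C)[C:5](=O)[O:2]1`

`C[CH:4]=[C:5]=O.COC[CH:1]=[O:2]>>COC[C@H:1]1[C@H:4](C)[C:5](=O)[O:2]1`

The two reactions shown share their class: either one, taken from left to right as drawn, is a [2+2] cycloaddition of a ketene with a carbonyl compound to a beta-lactone.

The single change between the two structures is the group on C1: an isopropyl group in the isopropyl member, a methoxymethyl group in the methoxymethyl member. On the left-hand side of each reaction stand two molecules: a ketene with a methyl group on C4 and C4 double-bonded to C5, and an aldehyde with C1 double-bonded to O2. The right-hand side of each is one molecule, a beta-lactone with a four-membered ring. Two bonds stand there that the left-hand side lacks: C4-C1 and C5-O2 form. C4-C5 drops to a single bond, and C1-O2 drops to a single bond. The changed group sits directly on C1, one of the atoms whose bonds change: on the left-hand side it is bound to the aldehyde carbon, on the right-hand side to a ring carbon that carries O2 and C4.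

Structures are not part of the comparison: reactants and products are the gas-phase ones in both media; the four reaction energies are electronic energies, computed at B3LYP-D3(BJ)/def2-SVP; both reaction energies are defined alike: the difference between the separate, relaxed molecules of the two sides, with the left-hand side subtracted; reaction energies are ranked with their signs, the more negative being the lower, and not ranked at 1.0 kcal/mol or less apart. The isopropyl member's reaction energy in the gas phase amounts to -34.4 kcal/mol, the methoxymethyl member's to -36.3 kcal/mol; the methoxymethyl member's reaction energy is the lower of the two, by 1.9 kcal/mol. For the reaction energy in a conductor-like polarizable continuum model of toluene the calculation returns -34.6 kcal/mol for the isopropyl member and -36.4 kcal/mol for the methoxymethyl member; the two differ by 1.8 kcal/mol, with the methoxymethyl member the lower. The difference, the methoxymethyl member's reaction energy less the isopropyl member's, is itself a reaction energy: that of a formal exchange, the methoxymethyl member's reaction run forwards and the isopropyl member's run backwards. The isopropyl member's reaction energy shifts by -0.2 kcal/mol between the gas phase and the conductor-like model of toluene; the methoxymethyl member's shifts by -0.1 kcal/mol; the difference between the two changes by 0.1 kcal/mol, from -1.9 kcal/mol to -1.8 kcal/mol. The count for this class covers 461 pairs built from 357 reactions: 0.2 kcal/mol is the median size of a difference's change, 0.2 kcal/mol that of a reaction energy's shift; in eight pairs out of ten the change is 0.4 kcal/mol or less; 393 pairs can be ranked in the gas phase, and in the conductor-like model of toluene the ranking is unchanged in 387, reversed in none and lost, as too close, in 6; this pair is part of that count. Looking ahead to the next pair of this class, carry the difference in the gas phase over unchanged; eight times out of ten the difference in the conductor-like model of toluene lies within 0.4 kcal/mol of that; the ranking is kept in 387 of 393 ranked pairs; in this class one reaction energy alone shifts no more than a difference changes: 0.2 kcal/mol against 0.2 kcal/mol in the median; what is measured is the change of medium, not the error of the continuum model. Carried over unchanged, this pair's difference would be off by 0.1 kcal/mol, within the 0.4 kcal/mol allowed; in the gas phase as in the conductor-like model of toluene, the lower reaction energy belongs to the methoxymethyl member.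

How often such an estimate holds was counted on some computed cases of the class; for further cases it may hold less often.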